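Start at the reactant end of the path, with every bond still as drawn: `COC[C@:4]1(C)[CH2:2][C:1](=O)[O:8]1>>COC[C:4](C)=[O:8].O=[C:1]=[CH2:2]`. The step drawn here, read from left to right, is a [2+2] cycloreversion of a beta-lactone to a ketene and a carbonyl compound.

Note to self: get the atoms straight. The reactant `COC[C@:4]1(C)[CH2:2][C:1](=O)[O:8]1` is a four-membered ring of three carbons and one oxygen. Going round it: C1 is the carbonyl carbon, C2 a plain methylene with its two hydrogens, C4 a carbon with no hydrogen on it, and O8 the ring oxygen, which closes back onto C1. C4 carries a methyl group and a methoxymethyl group, so its four neighbours are O8, C2 and the first carbon of each group. The methoxymethyl group puts an ether oxygen one methylene away from C4. C4 is also the one stereocentre drawn. C1 carries its carbonyl oxygen, which has no label, and C2 has no substituent at all.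

Now the bonds. Two bonds break: C2-C4 and O8-C1. They lie on opposite sides of the ring, so the ring is cut into two pairs of atoms, C1 with C2 and C4 with O8. No new bond joins atoms that were apart. Each pair was already bonded, and that bond gets stronger in the drawing: C2-C1 rises to a double bond, and C4-O8 rises to a double bond.

Follow the pairs out to the products. C1 keeps its carbonyl oxygen and ends as the central carbon of the ketene `[CH2:2]=[C:1]=O`, and C2 ends as its methylene end, with both hydrogens in place. C4 keeps the methyl group and the methoxymethyl group and ends as the carbonyl carbon of the ketone `COC[C:4](C)=[O:8]`, with O8 as the oxygen of that carbonyl. So O8 starts with two single bonds, to C1 and to C4, and ends with one double bond, to C4. C4 ends with three neighbours and carries no stereo mark in the ketone. The ether link in the methoxymethyl group stays as drawn from end to end.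

One molecule goes in, two come out. Where between those two ends does the saddle point lie?

At B3LYP-D3(BJ)/def2-SVP in the gas phase: electronic energies, counted from the minimum at the reactant end of the path; a bond's progress is the share made of its change in Wiberg bond order between the path's two ends. The barrier comes to 51.0 kcal/mol, the reaction energy to +22.5 kcal/mol. The saddle point in numbers: C2-C4 2.35 Å (bond order 0.32) and O8-C1 1.67 Å (bond order 0.54). 58%: so far, on the mean, the two breaking bonds have come at the saddle point; over 143 steps of the class, computed alike, the median is 62%, and the middle eight tenths run from 55% to 68%: this step lies inside that span. Halved at the median of their reaction energies, +25.4 kcal/mol, these steps show a median of 57% at the saddle points of the less uphill half and of 65% in the other half: in this class the bonds have come less far at the saddle points of the less uphill steps; this step is of the less uphill half. Three classes computed alike, in the order of their median reaction energies, each with that median and with the median of how far the bonds have come at its saddle points: a 1,3-dipolar cycloaddition of a sulfine (a thiocarbonyl oxide) to an alkyne, 405 steps: -57.5 kcal/mol, 30%; a four-electron ring opening of a 2H-oxete, 209 steps: -27.6 kcal/mol, 48%; this step's class, 143 steps: +25.4 kcal/mol, 62%. Within 7 points of the median of this step's class: there lie eight of ten or more of its steps, and so much a next step of the class has to allow for; less far the less uphill that next step is. At the more reliable ωB97M-V/def2-TZVP the median reaction energy for the 1,3-dipolar cycloaddition of a sulfine to an alkyne would be about -50 kcal/mol in place of -57.5 kcal/mol.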